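`C[N:2]=[N+:6]=[N-:4].C[C:8](C)=[CH2:9]>>C[N:2]1[N:6]=[N:4][C:8](C)(C)[CH2:9]1`

`Fc1c(F)c(F)c([N:2]=[N+:6]=[N-:4])c(F)c1F.C[C:8](C)=[CH2:9]>>C[C:8]1(C)[N:4]=[N:6][N:2](c2c(F)c(F)c(F)c(F)c2F)[CH2:9]1`

Each of the two reactions drawn here, read from left to right, is a 1,3-dipolar cycloaddition of an azide to an alkene.

Both reactions use the same alkene, isobutene, and the same three-nitrogen chain of an organic azide. In the alkene, C8 carries two methyl groups, C9 is the methylene end, and a double bond joins the two. In the azide, N2 carries the substituent, N6 stands in the middle with a formal positive charge, and N4 sits at the outer end with a formal negative charge.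

In the methyl member and the pentafluorophenyl member alike, two bonds form: N2-C9 forms at the methylene end of the alkene, and N4-C8 forms at the carbon with the two methyl groups. No bond is drawn as breaking outright. C9-C8 drops to a single bond, and so does N2-N6.

The change from one member to the other is the group on N2. The methyl member has a methyl group there. The pentafluorophenyl member has a benzene ring joined to N2 through one carbon, with fluorine on each of the other five ring carbons. This group therefore sits directly on an atom that takes up a new bond.

Each product is a triazoline, a five-membered ring of N2, N6, N4, C8 and C9, with no formal charges. C8 is the ring carbon with the two methyl groups, and C9 is a ring methylene.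

The kind of energy and the medium stay the same throughout: electronic energy, in the gas phase; no lower barrier is named where the two lie within 1.0 kcal/mol; the zero of both barriers is the separated molecules; the energies at both levels rest on the geometries optimised at B3LYP-D3(BJ)/def2-SVP.

At B3LYP-D3(BJ)/def2-SVP the calculation gives 15.7 kcal/mol for the methyl member and 12.8 kcal/mol for the pentafluorophenyl member: the two lie 2.9 kcal/mol apart, and the pentafluorophenyl member has the lower barrier.

At ωB97M-V/def2-TZVP one finds a barrier of 21.9 kcal/mol for the methyl member and of 19.2 kcal/mol for the pentafluorophenyl member: the two lie 2.7 kcal/mol apart, and the pentafluorophenyl member has the lower barrier.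

Going from B3LYP-D3(BJ)/def2-SVP to ωB97M-V/def2-TZVP, the barrier of the methyl member moves by +6.2 kcal/mol, that of the pentafluorophenyl member by +6.4 kcal/mol; taken as the pentafluorophenyl member's barrier less the methyl member's, the gap is -2.9 kcal/mol at B3LYP-D3(BJ)/def2-SVP and -2.7 kcal/mol at ωB97M-V/def2-TZVP, a move of 0.2 kcal/mol.

Taking the counted pairs of the class together, 490 pairs of 505 reactions, the median size of a barrier's move is 6.2 kcal/mol, that of a gap's move 0.4 kcal/mol; 0.8 kcal/mol or less holds for eight of ten gaps; 278 of the pairs have a gap that is called at B3LYP-D3(BJ)/def2-SVP: at ωB97M-V/def2-TZVP the order is kept in 240 of these, turned round in none and too close to call in 38; this pair is among those counted.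

Turning to a further pair of the class, the gap at ωB97M-V/def2-TZVP is estimated as the gap at B3LYP-D3(BJ)/def2-SVP, plus or minus 0.8 kcal/mol in eight cases of ten; against a gap's 0.4 kcal/mol, a barrier's own median move is 6.2 kcal/mol: twice as much or more; how true either level is lies outside these numbers.

For this pair the gap's move is 0.2 kcal/mol: within the 0.8 kcal/mol of eight in ten; and the order stands: the lower barrier is the pentafluorophenyl member's at B3LYP-D3(BJ)/def2-SVP and at ωB97M-V/def2-TZVP.

How often such an estimate holds was counted on some computed cases of the class; for further cases it may hold less often.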